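Notes to self on one ring and how it comes apart. The forecaster could see the structures, the bonds that change, the level and the medium; it could see no number from the calculation. The reaction as drawn: `Cc1ccc([C@H:1](C)[c:8]2[n:3][o:4][c:9](=O)[o:5]2)cc1>>Cc1ccc([C@H:1](C)[N:3]=[C:8]=[O:5])cc1.O=[C:9]=[O:4]`.

The step drawn here, read from left to right, is a loss of carbon dioxide from a dioxazolone to an isocyanate (the Lossen type).

Reading the drawing: the five-membered ring runs C8, N3, O4, C9, O5, and C9 also bears a carbonyl oxygen. C1 carries a hydrogen, a methyl group and a para-methylphenyl ring, and it is bonded to C8. On the product side C1 stands on N3, C8 sits between N3 and O5, and C9 has left with O4 and the carbonyl oxygen as carbon dioxide. One bond forms, C1-N3, and three break: C1-C8, N3-O4 and C9-O5.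

From these structures the forecaster expected the four bonds to change at once but out of step. The forecaster reasoned that N3-O4 would be the natural trigger. The migrating carbon should stabilize a partial positive charge during the shift. The forecaster argued that the departing fragment would be an excellent leaving group, and that both effects should keep the barrier down. At the saddle point C1 should bridge C8 and N3, with C1-C8 stretched and C1-N3 partly formed. The forecaster judged that ring cleavage would be far along and that the new bond would be incomplete. The forecaster concluded that the transition state should be central.

Energy now, with the convention for everything below: what follows is electronic energy at ωB97M-V/def2-TZVP on geometries from B3LYP-D3(BJ)/def2-SVP in the gas phase wherever nothing else is named, with each barrier counted from the minimum at the reactant end of the path. For the climb to the saddle point, the calculation finds a barrier in electronic energy above the minimum at the reactant end of the path at ωB97M-V/def2-TZVP//B3LYP-D3(BJ)/def2-SVP in the gas phase that comes to 40.8 kcal/mol. The blind forecast of 32.0 kcal/mol for the barrier in electronic energy above the minimum at the reactant end of the path at ωB97M-V/def2-TZVP//B3LYP-D3(BJ)/def2-SVP in the gas phase lies 8.8 kcal/mol under the calculated value. Across the whole step comes a reaction energy in electronic energy between the minima at the two ends of the path at ωB97M-V/def2-TZVP//B3LYP-D3(BJ)/def2-SVP in the gas phase that comes to -41.6 kcal/mol.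

Next, the geometry, starting with the bond that C1 gives up. The path begins with C1-C8 at 1.49 Å at the reactant end of the path. The optimised saddle point has C1-C8 at 1.59 Å at the transition state. The forecast of 1.85 Å for C1-C8 is 0.26 Å longer than the calculated value.

Then the new bond, taken from the other side. The path ends with C1-N3 at 1.45 Å at the product end of the path. The saddle point holds C1-N3 at 2.24 Å at the transition state. The forecast of 2.05 Å for C1-N3 is 0.19 Å shorter than the calculated value.

Inside the ring, the path begins with N3-O4 at 1.41 Å at the reactant end of the path and C9-O5 at 1.39 Å. The saddle point has N3-O4 at 1.94 Å at the transition state and C9-O5 at 2.12 Å.

Bond orders next, for how far each bond has come. The charges are IAO charges and the bond orders are of Wiberg's kind, in the IAO basis, at B3LYP-D3(BJ)/def2-SVP. Around the migrating carbon, C1-N3 has made 12% of its change in bond order at the transition state, and C1-C8 has made 21% of its change in bond order. In the ring, N3-O4 has made 65% of its change in bond order, and C9-O5 has made 79% of its change in bond order. The saddle point also holds a C8-O5 bond order of 1.49 and an O4-C9 bond order of 1.67. On O5 the path starts with a charge of -0.30 e on O5 at the reactant end of the path, and the saddle point carries a charge of -0.48 e on O5 at the transition state.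

As for the shape of the whole path, the path has a single stage. On average the four forming and breaking bonds stand at 44% of their change in bond order at the transition state. The blind forecast that the transition state would be central holds: the saddle point is central.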